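`O=[C:9]1[CH2:6][C@@:2](C2CCCC2)(C(F)(F)F)[O:4]1`

The bonds at stake run among four labelled atoms, C2, C6, C9 and O4, and the reaction as drawn names them: `O=[C:9]1[CH2:6][C@@:2](C2CCCC2)(C(F)(F)F)[O:4]1>>O=[C:9]=[CH2:6].FC(F)(F)[C:2](C1CCCC1)=[O:4]`. The step drawn here, read from left to right, is a [2+2] cycloreversion of a beta-lactone to a ketene and a carbonyl compound.

The reactant, `O=[C:9]1[CH2:6][C@@:2](C2CCCC2)(C(F)(F)F)[O:4]1`, is a single molecule built on a four-membered ring of three carbons and one oxygen. In that ring C9 is the lactone carbonyl carbon, bearing the exocyclic oxygen; C6 is a methylene carbon with two hydrogens; C2 is a quaternary carbon; and O4 is the ring oxygen that links C2 to C9. The cyclopentyl ring and the trifluoromethyl group both stand on C2, which is the one stereocentre drawn in the reactant.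

Two bonds of the ring break: C6-C2 and O4-C9. They share no atom, so the ring parts into a fragment holding C6 and C9 and a fragment holding C2 and O4. No bond on the product side joins a pair of atoms that were unbonded in the reactant. What is new there is double-bond order between atoms already bonded. C6-C9 rises to a double bond, and the first product is ketene, `C=C=O`. C2-O4 rises to a double bond, and the second product is the trifluoromethyl ketone `[O:4]=[C:2](C1CCCC1)C(F)(F)F`, in which C2 is a carbonyl carbon and no stereocentre remains.

Both reaction energies are differences between the separate, relaxed molecules of the two sides, product side less reactant side; the class is one in which one molecule becomes two; a single level serves throughout, B3LYP-D3(BJ)/def2-SVP in the gas phase, for geometries and harmonic frequencies too; each species counts as an ideal gas at 1 atm, 298.15 K. The electronic reaction energy of this step, 33.1 kcal/mol, becomes 15.2 kcal/mol in free energy: the correction amounts to -17.9 kcal/mol. One molecule ends as two, so vibration has turned into free motion: the entropy term alone comes to -14.3 kcal/mol; the rest of the correction, -3.6 kcal/mol, is zero-point energy and thermal enthalpy. Class aside, over 8,144 computed steps in which one molecule becomes two, none larger than 24 non-hydrogen atoms, the correction has a median of -15.1 kcal/mol, and four in five lie between -17.1 kcal/mol and -13.3 kcal/mol; without a class to go by, the estimate is the electronic reaction energy less 15.1 kcal/mol, give or take 2.0 kcal/mol. The margin is too narrow for some kinds of splitting, though, which take off about 18 kcal/mol. For the 167 steps counted in this class alone the correction has a median of -17.5 kcal/mol and spans -18.4 kcal/mol to -16.9 kcal/mol in four cases of five; this step's own correction lies inside that range. The class's rule gives a further step's reaction energy in free energy as its electronic reaction energy less 17.5 kcal/mol, give or take 0.9 kcal/mol, as far as that range reaches from the median; neither margin says how accurate a reaction energy is at this level: each measures the spread of the correction. Here the rule by the count of molecules yields 18.0 kcal/mol and the calculation 15.2 kcal/mol: a gap of 2.8 kcal/mol, outside that rule's margin of 2.0 kcal/mol. By the class's median, 33.1 kcal/mol less 17.5 kcal/mol, the estimate for this step is 15.6 kcal/mol: a gap of 0.4 kcal/mol to the computed 15.2 kcal/mol, inside the class's margin of 0.9 kcal/mol; the nearer estimate is the class's.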